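Question: what does the step `C[C:4]1=[CH:6][CH2:3][S:2](=O)(=O)[CH2:9][CH:8]=[C:7]1c1cccc(F)c1>>C/[C:4]([CH:6]=[CH2:3])=[C:7](\c1cccc(F)c1)[CH:8]=[CH2:9].O=[S:2]=O` do at its labelled atoms, and what stands on each of its two sides?

In the reactant `C[C:4]1=[CH:6][CH2:3][S:2](=O)(=O)[CH2:9][CH:8]=[C:7]1c1cccc(F)c1`, S2 carries two oxygen atoms, and its two carbon neighbours, C3 and C9, are methylene groups. Of the other ring atoms, C6 and C8 each hold one hydrogen, C4 holds a methyl group, and C7 holds a meta-fluorophenyl group.

The step drawn here, read from left to right, is a cheletropic loss of sulfur dioxide from a 2,7-dihydrothiepine 1,1-dioxide to a hexa-1,3,5-triene whose middle double bond is cis along the chain.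

In the triene that forms, the chain runs cis through the middle double bond, so the two other groups on that bond, one of them a methyl group, stand cis to each other; whether the bond is labelled E or Z depends only on the priority ranks of its groups.

The reactant is a single molecule, a seven-membered ring with one sulfur atom and two carbon-carbon double bonds, C4 to C6 and C7 to C8. The product side has two molecules. One of them, `[CH2:3]=[CH:6]/[C:4](C)=[C:7](\[CH:8]=[CH2:9])c1cccc(F)c1`, is an open chain of six carbon atoms with C3 and C9 as its methylene ends. The other, `O=[S:2]=O`, is sulfur dioxide, with S2 at its centre and no carbon attached.

Two bonds are gone on the product side: C3-S2 breaks, and C9-S2 breaks. No pair of atoms is newly joined; what is new in the chain is the placing of its double bonds. C3-C6 rises to a double bond, C4-C7 rises to a double bond, and C8-C9 rises to a double bond. C6-C4 drops to a single bond, and C7-C8 drops to a single bond.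

A reaction energy here is the product side's energy less the reactant side's, taken between the separate, relaxed molecules of the two sides; everything here is at B3LYP-D3(BJ)/def2-SVP in the gas phase, the geometries and harmonic frequencies too; in this class one molecule becomes two; 298.15 K, every species an ideal gas at 1 atm.

This step has an electronic reaction energy of 16.5 kcal/mol; in free energy it stands at -2.6 kcal/mol: a correction of -19.1 kcal/mol.

The entropy term alone comes to -16.3 kcal/mol: two molecules move and turn freely where one did, and what was vibration is now free motion; the rest of the correction, -2.8 kcal/mol, is zero-point energy and thermal enthalpy.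

Class aside, over 8,144 computed steps in which one molecule becomes two, none larger than 24 non-hydrogen atoms, the corrections have their median at -15.1 kcal/mol; -17.1 kcal/mol to -13.3 kcal/mol holds four in five; for a step whose class is not counted, that gives: electronic reaction energy less 15.1 kcal/mol, margin 2.0 kcal/mol. The margin is too narrow for some kinds of splitting, though, which take off about 18 kcal/mol.

Counting this class alone, 137 steps give a median correction of -18.0 kcal/mol, four in five between -18.7 kcal/mol and -17.6 kcal/mol; this step lies under that range.

The finer rule puts the reaction energy in free energy of a further step of the class at its electronic reaction energy less 18.0 kcal/mol, margin 0.7 kcal/mol, as far as that range reaches from the median; neither margin says how accurate a reaction energy is at this level: each measures the spread of the correction.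

For this step the coarser estimate is 1.4 kcal/mol, the computed value -2.6 kcal/mol: 4.0 kcal/mol away, outside the coarser rule's margin of 2.0 kcal/mol.

With the class known, 16.5 kcal/mol less 18.0 kcal/mol comes to -1.5 kcal/mol, which leaves 1.1 kcal/mol to the computed -2.6 kcal/mol, outside the class's margin of 0.7 kcal/mol; here the class's rule comes nearer. On the same geometries the more reliable ωB97M-V/def2-TZVP gives this step an electronic reaction energy of +24.0 kcal/mol. In free energy that makes +4.9 kcal/mol, which is uphill, not downhill.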